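A methyl group and a hydrogen sit on each reacting carbon in `C/[CH:2]=[N+:3](/C)[O-:6].C[CH:8]=[S:7]>>C[C@H:2]1[N:3](C)[O:6][C@@H:8](C)[S:7]1`. The step drawn here, read from left to right, is a 1,3-dipolar cycloaddition of a nitrone to a thiocarbonyl group. The left side holds two molecules. The nitrone `C/[CH:2]=[N+:3](/C)[O-:6]` has a C2-N3 double bond, a formal positive charge on N3, a formal negative charge on O6 and a further methyl group on N3. Its partner `C[CH:8]=[S:7]` has an S7-C8 double bond, with C8 as the thiocarbonyl carbon and S7 as the terminal sulfur. The right side holds one molecule, `C[C@H:2]1[N:3](C)[O:6][C@@H:8](C)[S:7]1`, with a five-membered ring containing one nitrogen, one oxygen and one sulfur. The new C2-S7 bond joins the nitrone carbon to sulfur, and the new O6-C8 bond joins the nitrone oxygen to the thiocarbonyl carbon. C2-N3 drops to a single bond, and S7-C8 drops to a single bond. N3 and O6 carry no formal charge in the product. C2 and C8 are drawn there as stereocentres. Each reaction energy is the difference between the separate, relaxed molecules of the two sides: what the product side has, less what the reactant side has; the class is one in which two molecules become one; energies, geometries and harmonic frequencies alike come from B3LYP-D3(BJ)/def2-SVP, gas phase; each species counts as an ideal gas at 1 atm, 298.15 K. A correction of +17.7 kcal/mol leads from this step's reaction energy of -29.3 kcal/mol in electronic energy to -11.6 kcal/mol in free energy. Two molecules end as one, so free motion has turned into vibration: the entropy term alone comes to +15.0 kcal/mol; the rest of the correction, +2.7 kcal/mol, is zero-point energy and thermal enthalpy. For the 22,021 computed steps of whatever class in which two molecules become one, the largest with 28 non-hydrogen atoms, the correction has a median of +18.1 kcal/mol, and four in five lie between +16.1 kcal/mol and +19.7 kcal/mol; a step of an unknown class can go by this: add 18.1 kcal/mol to its electronic reaction energy, give or take 2.0 kcal/mol. The margin is too narrow for some kinds of joining, though, whose correction is only about 15 kcal/mol. Within the class, over 40 counted steps, the correction has its median at +16.9 kcal/mol; +15.8 kcal/mol to +17.7 kcal/mol holds four of five; this step's own correction lies at the upper end of that range. For a further step of the class: add 16.9 kcal/mol to its electronic reaction energy to obtain the one in free energy; margin 1.1 kcal/mol, as far as that range reaches from the median; the two margins come from how far the corrections scatter; the error of the level itself is in neither. Here the rule by the count of molecules yields -11.2 kcal/mol and the calculation -11.6 kcal/mol: a gap of 0.4 kcal/mol, inside that rule's margin of 2.0 kcal/mol. Worked with the class's median, -29.3 kcal/mol plus 16.9 kcal/mol comes to -12.4 kcal/mol, 0.8 kcal/mol from the computed -11.6 kcal/mol, inside the class's margin of 1.1 kcal/mol; the nearer estimate is the coarser one.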